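The forecaster could see the drawn structures and the list of bonds that change, and it could see no number from the calculation. The step as drawn is `C1(=O)O[C@H]2[C@H:4]([C@H:9](C)[C@@]13CCc1c4[C@@H]3[C@@H]2C(c4c(C)cc(=O)c1)=O)[O:2][C:1](=[O:3])C>>[O:2]=[C:1]([OH:3])C.c1c(C)c2C([C@@H]3[C@@H]4[CH:4]=[C:9]([C@@]5(C(O4)=O)[C@@H]3c2c(cc1=O)CC5)C)=O`. This is a loss of acetic acid from an acetate. In the reactant, C4 carries the acetate through O2, and C1 of that acetate bears the carbonyl oxygen O3. C9 is bonded to C4 and carries a methyl group and H9. In the products, acetic acid holds the former H9 on O3, and the remaining polycycle has a double bond between C4 and C9. O3-H9 forms, while O2-C4 and C9-H9 break. C1-O3 drops to a single bond, C1-O2 rises to a double bond, and C4-C9 turns into a double bond.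

The forecaster reasoned from simple secondary acetates as its reference for the barrier. It reasoned that the carbon-oxygen cleavage would be more advanced than the proton transfer and that C4 would develop some cationic character at the saddle point. The forecaster thought that a secondary centre at C4 would help less than a tertiary one. The lactone oxygen on the neighbouring ring carbon should withdraw electrons and destabilise that charge. That withdrawal was thought to raise the barrier somewhat. The forecaster thought that the rigid two-carbon bridge of C4 and C9 would hold H9 and the acetate well aligned for the transfer. It judged that this alignment and the inductive penalty would roughly cancel. The barrier should then lie close to the reference. The forecaster expected O2-C4 to be strongly stretched at the transition state as a mark of advanced ionisation. C9-H9 should be moderately elongated with H9 nearer to carbon than to O3.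

OrbMol v2 (a neural network potential) provided both geometries and energies. The potential imitates ωB97M-V/def2-TZVPD. Every electronic energy carries a correction from a small network taught on like steps at the potential's target DFT level. Barriers start from the reactant-side minimum, as gas-phase free energy (298 K, 1 atm, Grimme's treatment of low modes). For the step as a whole, the computation finds an energy of reaction of -2.9 kcal/mol from start to end of the path, with the products still together as one complex. This step has a 34.3 kcal/mol barrier. The blind guess of 43.0 kcal/mol for the barrier proved 8.7 kcal/mol too high. The path was traced from a single starting conformer.

Next come the bonds themselves. The Wiberg bond orders are those of GFN2-xTB. Within the acetate unit, the saddle point shows a C1-O3 bond order of 1.41 at the transition state and a C1-O2 bond order of 1.46. The alkene unit of the polycycle has a C4-C9 bond order of 1.34. Around H9 there is an O3-H9 bond order of 0.40 and a C9-H9 bond order of 0.41. For the forming bond to H9, the optimised geometries have an O3-H9 separation of 1.26 Å in the transition state and O3-H9 at 0.97 Å at the path's product end.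

The bond between the acetate and the polycycle carries an O2-C4 bond order of 0.37 at the transition state. Its geometry has O2-C4 measuring 1.44 Å in the path's first minimum and O2-C4 at 1.92 Å at the saddle point. The guess of 2.20 Å for O2-C4 came out 0.28 Å too long. The bond that gives up H9 appears with C9-H9 of length 1.09 Å at the reactant end and C9-H9 at 1.35 Å at the transition state. The guess of 1.30 Å for C9-H9 proved 0.05 Å too short. H9 lies nearer to O3 at the transition state, so the guess that it would be nearer to carbon did not hold. Thermal terms were taken from the uncorrected potential.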